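In `COC(=O)[CH:4]=[N+:6]=[N-:1].C[C:2]#[C:5]C(F)F>>COC(=O)[C@H:4]1[N:6]=[N:1][C:2](C)=[C:5]1C(F)F`, the reacting carbon C4 of the diazo compound `COC(=O)[CH:4]=[N+:6]=[N-:1]` carries the methyl ester group and one hydrogen. C4 is bonded to N6, the central nitrogen with the formal plus charge, and N1 at the end of the chain has the formal minus charge. The alkyne `C[C:2]#[C:5]C(F)F` has a different group on each end of its triple bond: a methyl group on C2 and a difluoromethyl group on C5. The step drawn here, read from left to right, is a 1,3-dipolar cycloaddition of a diazo compound to an alkyne. Two bonds form: C4-C5 joins the diazo carbon to the alkyne carbon with the difluoromethyl group, and N1-C2 joins the end nitrogen to the alkyne carbon with the methyl group. C4-N6 drops to a single bond, and the triple bond C5-C2 becomes a double bond. The product `COC(=O)[C@H:4]1[N:6]=[N:1][C:2](C)=[C:5]1C(F)F` has a new five-membered ring of C4, N6, N1, C2 and C5, with neither formal charge left, and C4 is now a stereocentre in that ring. On geometries from B3LYP-D3(BJ)/def2-SVP throughout: electronic energies in the gas phase, with barriers from the complex of the two partners. 22.4 kcal/mol at B3LYP-D3(BJ)/def2-SVP, 22.9 kcal/mol at B3LYP-D3(BJ)/def2-TZVP: this step's barrier moves by +0.5 kcal/mol between the two. The moves of 54 steps computed alike in its class have the median +0.7 kcal/mol; eight of ten are found in the span from 0.0 kcal/mol to +1.2 kcal/mol: this step lies inside that span. What carries over to a next step computed alike is the barrier at B3LYP-D3(BJ)/def2-SVP plus the class's median, with an allowance of 0.7 kcal/mol, as an estimate of the barrier at B3LYP-D3(BJ)/def2-TZVP: in eight of ten cases or more a counted step stayed within the allowance. This step's own barriers, 22.4 kcal/mol at B3LYP-D3(BJ)/def2-SVP and 22.9 kcal/mol at B3LYP-D3(BJ)/def2-TZVP, differ by 0.5 kcal/mol; the class's median added gives a sum of 23.1 kcal/mol, 0.2 kcal/mol away: within the allowance. This step is itself among the 54 steps counted.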